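Student: What does it cost this aryl radical to bond to its own allyl group?

Tutor: How far apart are the two reacting carbons at the top of the barrier, and how high is that top? Let us begin with the step as drawn: `N#C[C@@]12[C@@H]3C(=CO[C@@H]3Cc3c1[c:5]c(OC[CH:9]=[CH2:6])c(c3)-c1ccccc1)C1(OCCO1)CC2>>C1c2c([C@@]3(CCC4(OCCO4)C4=CO[C@H]1[C@@H]43)C#N)[c:5]1[C@@H:9]([CH2:6])COc1c(-c1ccccc1)c2`. Read left to right, the step is a five-membered ring closure by an aryl radical on an allyl group.

Now read the structures. The radical carbon is C5, on the benzene ring. What stands next to it? One neighbouring ring carbon carries the oxygen of the allyl group, and the other carries the quaternary carbon with the cyano group. The phenyl group stands on the ring carbon beyond the oxygen-bearing one. From the oxygen, a methylene group leads to C9, and C9 is double-bonded to C6. One bond forms, C9-C5, and none breaks. C6-C9 turns into a single bond, and the product carries its radical on C6.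

Two questions are open. How long is the forming bond at the saddle point, and how does C6-C9 look there? The computation shows a C6-C9 length of 1.32 Å at the path's reactant end. The two bonds then show a C9-C5 distance of 2.35 Å at the saddle point and a C6-C9 distance of 1.34 Å in the transition structure. For comparison, the optimised structures give C9-C5 of length 1.53 Å at the path's end and a C6-C9 distance of 1.49 Å in the path's last minimum.

Now for the height. The neural network potential OrbMol v2 produced structures and energies. All energies here share one frame, the measure is gas-phase free energy (low modes after Grimme, 298 K, 1 atm), from the minimum on the reactant side. This step has a barrier of 2.8 kcal/mol. And where does it finish? The calculation places it at a -31.7 kcal/mol reaction energy, from start to end of the path. A single starting conformer stands behind the barrier. The potential was fitted to ωB97M-V with def2-TZVPD.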